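`C/[N+:9]([CH2-:10])=[CH:1]/C.Br[C:7]#[CH:5]>>C[N:9]1[CH2:10][C:7](Br)=[CH:5][C@H:1]1C`

`C/[N+:9]([CH2-:10])=[CH:1]/[C:4](C)=[O:8].Br[C:7]#[CH:5]>>C[N:9]1[CH2:10][C:7](Br)=[CH:5][C@H:1]1[C:4](C)=[O:8]`

One class holds both reactions shown: taken from left to right as drawn, either one is a 1,3-dipolar cycloaddition of an azomethine ylide to an alkyne.

Common to both reactions is the alkyne on the left-hand side, with its C5-C7 triple bond, bromine on C7 and hydrogen on C5. Also common is the ylide skeleton beside it: C1 doubly bonded to N9, N9 positively charged and bearing a methyl group, and C10 a methylene end with the negative formal charge. On the right-hand side of each reaction stands one neutral molecule, a five-membered ring of N9, C10, C7, C5 and C1. That ring holds two bonds absent from the left-hand side, C1-C5 and C10-C7. No drawn connection between atoms is gone. Two bonds change their drawn order: C5-C7, a triple bond on the left-hand side, is a double bond on the right-hand side, and C1-N9, a double bond on the left-hand side, is a single bond on the right-hand side. The formal charges on N9 and C10 are gone as well. The one group that is changed sits on C1. In the methyl member, C1 bears a methyl group; in the acetyl member, it bears an acetyl group, bonded through its carbonyl carbon C4, which carries O8. On each side of each reaction the group stands directly on C1, an atom of the new bond C1-C5 and of the bond C1-N9.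

Lower means further towards the negative; at 1.0 kcal/mol or less apart, two reaction energies are too close to call; the same structures, those optimised at B3LYP-D3(BJ)/def2-SVP, are used at both levels; the reaction energies compared are electronic ones, for the gas phase; both reaction energies are defined alike: the difference between the separate, relaxed molecules of the two sides, with the left-hand side subtracted.

At B3LYP-D3(BJ)/def2-SVP, -91.0 kcal/mol is computed as the reaction energy of the methyl member, -75.0 kcal/mol as that of the acetyl member, so that the methyl member lies 16.0 kcal/mol lower.

At ωB97M-V/def2-TZVP the reaction energy of the methyl member is -92.8 kcal/mol and that of the acetyl member -78.1 kcal/mol: a difference of 14.7 kcal/mol, and the methyl member lies lower.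

Subtracting the methyl member's reaction energy from the acetyl member's gives the energy of a formal exchange: the acetyl member's reaction forwards, the methyl member's backwards.

The shifts from B3LYP-D3(BJ)/def2-SVP to ωB97M-V/def2-TZVP are -1.8 kcal/mol (the methyl member) and -3.1 kcal/mol (the acetyl member); the difference reads +16.0 kcal/mol at B3LYP-D3(BJ)/def2-SVP and +14.7 kcal/mol at ωB97M-V/def2-TZVP and so changes by 1.3 kcal/mol.

In this class, where 545 pairs of 374 reactions are counted, one reaction energy shifts by 3.6 kcal/mol and a pair's difference by 0.8 kcal/mol (median sizes); in eight pairs out of ten the difference changes by 1.9 kcal/mol at most; for the 468 pairs that can be ranked at B3LYP-D3(BJ)/def2-SVP, the ranking at ωB97M-V/def2-TZVP is the same in 447, reversed in none and too close to call in 21; that count includes this pair.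

Looking ahead to the next pair of this class, no correction is applied: the difference at B3LYP-D3(BJ)/def2-SVP is taken over at ωB97M-V/def2-TZVP, and eight times out of ten that misses by 1.9 kcal/mol or less; of the 468 ranked pairs the ranking survives in 447; single reaction energies are shifted at least twice as much, 3.6 kcal/mol against 0.8 kcal/mol in the median; what is measured is the change of level, not the error of either level.

For this pair the rule is off by 1.3 kcal/mol, a miss within the 1.9 kcal/mol that covers eight pairs in ten; at B3LYP-D3(BJ)/def2-SVP as at ωB97M-V/def2-TZVP, the lower reaction energy belongs to the methyl member.

How often such an estimate holds was counted on some computed cases of the class; for further cases it may hold less often.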